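Bonds to make and break, read off `CC[CH:9]=[N+:6]=[N-:5].NC(=O)[CH:3]=[CH2:1]>>CC[C@@H:9]1[N:6]=[N:5][CH2:1][C@@H:3]1C(N)=O`: C9-C3 forms, N5-C1 forms, C9-N6 drops to a single bond and C3-C1 drops to a single bond. The step drawn here, read from left to right, is a 1,3-dipolar cycloaddition of a diazo compound to an alkene.

Now the two molecules, one at a time. The diazo compound is diazopropane, and its reacting part is the three-atom chain C9, N6, N5. C9 bears an ethyl group and one hydrogen, and it is drawn with a double bond to N6. N6 is drawn with a second double bond, to N5, and carries the formal plus charge. N5 is the end of the chain: it carries the formal minus charge and bears nothing else. The molecule as a whole is neutral.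

The alkene is acrylamide. C1 is a bare methylene end with two hydrogens. C3 bears one hydrogen and the primary amide group, attached through its carbonyl carbon, with two hydrogens on the amide nitrogen. The ethyl group and the amide group carry no labels, and none of their bonds is on my list of changes.

The labels give the pairing as drawn: C9, the substituted carbon of the chain, is joined to C3, the carbon that bears the amide group, and N5 is joined to the methylene end C1. N6 takes on no new partner. N6-N5 is drawn as a double bond on both sides of the arrow. No bond comes apart outright in the drawing.

What is new in the product is a ring of five atoms, a pyrazoline, closed by C9-C3 and N5-C1. The formal charges are gone, C1 is now a ring methylene, and C9, with its ethyl group and hydrogen, and C3, with its amide group and hydrogen, are now stereocentres, each drawn with a defined configuration.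

B3LYP-D3(BJ)/def2-SVP for energies, geometries and harmonic frequencies alike, ideal gases at 298.15 K and 1 atm each; in this class two molecules meet at the saddle point, and barriers count from the separated molecules. A Gibbs free energy of activation adds to the electronic barrier the changes in zero-point energy, thermal enthalpy and, times minus the temperature, entropy. This reaction's barrier: 6.2 kcal/mol in electronic energy, 21.3 kcal/mol in free energy; the correction is +15.1 kcal/mol. The entropy term alone comes to +14.2 kcal/mol: at the saddle point two molecules move as one unit, and free motion has turned into vibration. Four in five of 641 counted reactions of the class show a correction from +13.4 kcal/mol to +15.5 kcal/mol, median +14.4 kcal/mol; here it lies inside that range. Adding 14.4 kcal/mol to the electronic barrier of each of these reactions gave the one in free energy to within 1.1 kcal/mol in at least four cases in five: the margin to keep. 6.2 kcal/mol plus 14.4 kcal/mol makes 20.6 kcal/mol; computed: 21.3 kcal/mol; the gap, 0.7 kcal/mol, lies inside the margin.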